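Groups at the reacting atoms, straight from the drawing `[CH2:5]=[O+:2][O-:8].C[C:9](C)=[CH:3]C=O>>C[C:9]1(C)[CH2:5][O:2][O:8][C@@H:3]1C=O`: C9 carries two methyl groups, C3 carries one hydrogen and a formyl group, and C5 is a methylene end with two hydrogens. As drawn, from left to right, this step is a 1,3-dipolar cycloaddition of a carbonyl oxide to an alkene. The left side holds two molecules. `[CH2:5]=[O+:2][O-:8]` is the carbonyl oxide, a chain of three atoms, C5, O2 and O8, with a formal plus charge on O2 and a formal minus charge on O8. `C[C:9](C)=[CH:3]C=O` is an open-chain unsaturated aldehyde. The right side holds one neutral molecule, `C[C:9]1(C)[CH2:5][O:2][O:8][C@@H:3]1C=O`, a five-membered ring of C9, C5, O2, O8 and C3. C5-C9 forms and O8-C3 forms. C5-O2 drops to a single bond. C9-C3 drops to a single bond. In the ring, C3 is drawn as a stereocentre, and the formyl group hangs on it. Each reaction energy is taken between the separate, relaxed molecules of the two sides; the energies are electronic, in the gas phase; one set of geometries, optimised at B3LYP-D3(BJ)/def2-SVP, serves both levels. For this step the calculation gives a reaction energy of -59.7 kcal/mol at B3LYP-D3(BJ)/def2-SVP and of -53.8 kcal/mol at B3LYP-D3(BJ)/def2-TZVP; the shift is +5.9 kcal/mol. Over 241 counted steps of this class, the same change of level shifts the reaction energy by +7.1 kcal/mol in the median, by +6.5 kcal/mol to +8.1 kcal/mol in eight of ten; among those counted, this step lies under that span. With a further step of this class in hand, its reaction energy at B3LYP-D3(BJ)/def2-SVP plus 7.1 kcal/mol stands for the one at B3LYP-D3(BJ)/def2-TZVP, give or take 1.0 kcal/mol, as far as that span reaches from the median; it is the shift's spread that the margin measures: how near either level comes to the true value is another matter. On this step: -59.7 kcal/mol plus 7.1 kcal/mol gives -52.6 kcal/mol, where B3LYP-D3(BJ)/def2-TZVP gives -53.8 kcal/mol; 1.2 kcal/mol apart, outside the margin. On the same geometries the more reliable ωB97M-V/def2-TZVP gives this step a reaction energy of -66.3 kcal/mol.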